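On seeing `[H]/N=[C:9](\[O:4]N)[O:3][CH2:5]C`, the forecaster thought of a single motion through a four-membered array. As drawn, C9 carries an imine nitrogen, the ethoxy oxygen O3 and the aminooxy oxygen O4, and the ethyl carbon C5 is attached to O3. The products are `C[CH2:5][O:4]N` and `N=[C:9]=[O:3]`. To get there, C5-O4 forms, C5-O3 breaks and C9-O4 breaks. The reacting atoms C5, O3, C9 and O4 form a ring of four atoms at the transition state.

The forecaster reasoned that the two oxygens lie only one carbon apart, so that the ethyl carbon would have to be approached from the front side. It reasoned that such a transfer is poorly suited to an inversion-type displacement. The bond from the ethyl carbon to the ethoxy oxygen was expected to stretch a long way before the new bond to the aminooxy oxygen could offer compensation. The forecaster argued that the bond from the central carbon to the aminooxy oxygen should lengthen too, to let the isocyanate unit develop. In the forecaster's view the aminooxy oxygen was an indifferent leaving group, since it would have to serve as nucleophile in the same motion. The forecaster thought that the stability of the cumulated isocyanate unit would supply a driving force. The cyclic geometry was nevertheless expected to make the climb to the saddle point costly. Both breaking bonds were expected to be elongated at the saddle point but still partly intact. The forecaster judged that bond breaking and bond making should be in balance, and it reasoned that the saddle point would therefore lie about midway along the path.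

The geometry comes first. The optimised reactant has a C5-O3 distance of 1.43 Å at the reactant end of the path, and the saddle point has a C5-O3 distance of 2.19 Å at the transition state. The forecast of 1.95 Å for C5-O3 was 0.24 Å too short. The new contact to the ethyl carbon appears as a C5-O4 distance of 2.10 Å. The other breaking bond starts from a C9-O4 distance of 1.39 Å at the reactant end of the path and stands at the saddle point with a C9-O4 distance of 1.54 Å at the transition state. For this bond, the forecast of 1.75 Å for C9-O4 was 0.21 Å too long.

How far has each bond come in electronic terms? Here by bond order is meant the Wiberg bond order in the IAO basis, by charge the IAO charge, at B3LYP-D3(BJ)/def2-SVP. In the calculation, C5-O3 has covered 65% of the way to its product bond order at the transition state, while C5-O4 has covered 34% of the way to its product bond order. For the remaining bond, C9-O4 has covered 28% of the way to its product bond order. The link between C9 and O3 shows a bond order of 1.39 for C9-O3. Over the whole set, the three forming and breaking bonds have made 42% of their change in bond order on average, and the saddle point has a synchronicity of 0.73 at the transition state. As for the sequence, along the path C5-O3 changes before C5-O4, and along the path C5-O3 changes before C9-O4. The path runs in one stage. The saddle point is marked by a single imaginary frequency of 499i cm-1, and of the stretching of the three forming and breaking bonds in the imaginary mode, C5-O3 makes up 49%. On the place of the saddle point along the path: the blind forecast that the transition state would be central holds: the saddle point is central.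

What remains is the energy. For what follows, barriers are counted from the minimum at the reactant end of the path; unless something else is named they are given in electronic energy, in the gas phase, at ωB97M-V/def2-TZVP//B3LYP-D3(BJ)/def2-SVP. The two ends of the path are separated by a -7.6 kcal/mol reaction energy in electronic energy between the minima at the two ends of the path at ωB97M-V/def2-TZVP//B3LYP-D3(BJ)/def2-SVP in the gas phase. Two other functionals are available for the climb: one gives a barrier in electronic energy above the minimum at the reactant end of the path at B3LYP-D3(BJ)/def2-SVP in the gas phase that comes to 61.4 kcal/mol. The second yields a barrier in electronic energy above the minimum at the reactant end of the path at M06-2X/def2-TZVP//B3LYP-D3(BJ)/def2-SVP in the gas phase that comes to 69.6 kcal/mol. The reference calculation finds a barrier in electronic energy above the minimum at the reactant end of the path at ωB97M-V/def2-TZVP//B3LYP-D3(BJ)/def2-SVP in the gas phase that comes to 65.3 kcal/mol. The blind forecast of 48.0 kcal/mol for the barrier in electronic energy above the minimum at the reactant end of the path at ωB97M-V/def2-TZVP//B3LYP-D3(BJ)/def2-SVP in the gas phase was 17.3 kcal/mol too low.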